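Which groups sit on the reacting atoms? In `CC[C:9]#[N+:8][CH2-:7].CCC/[CH:1]=[CH:5]\C>>CCC[C@@H:1]1[CH2:7][N:8]=[C:9](CC)[C@@H:5]1C`, C9 carries an ethyl group and is bonded to N8, while C7 carries two hydrogens. On the other partner, C1 carries a propyl group and C5 a methyl group, the two drawn cis across the double bond.

As drawn, from left to right, this step is a 1,3-dipolar cycloaddition of a nitrile ylide to an alkene.

What must change? C9-C5 forms and C7-C1 forms, C1-C5 drops to a single bond, and N8-C9 drops from a triple to a double bond. The product is drawn with a five-membered ring holding one nitrogen.

How high should the barrier be? The forecaster reasoned that the dipole was already bent toward the shape of its transition state. It reasoned that the high frontier orbitals of the dipole would make it reactive. The forecaster expected the alkyl groups on C1 and C5 to raise the barrier somewhat, and it expected the ease of the dipole to restrain the effect.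

What should the reaction energy be? The forecaster reasoned that two new sigma bonds would replace two pi bonds. It expected energy to be released when a charge-separated dipole became a neutral imine. The forecaster expected eclipsing between the neighbouring alkyl groups to temper that gain slightly.

So how high is the saddle point? Unless the sentence names something else, read every energy as electronic energy at ωB97M-V/def2-TZVP on geometries from B3LYP-D3(BJ)/def2-SVP in the gas phase and every barrier as measured from the separated molecules. The calculation finds an 8.6 kcal/mol barrier at ωB97M-V/def2-TZVP//B3LYP-D3(BJ)/def2-SVP in the gas phase, in electronic energy, above the separated molecules. The blind forecast of 11.0 kcal/mol for the barrier in electronic energy above the separated molecules at ωB97M-V/def2-TZVP//B3LYP-D3(BJ)/def2-SVP in the gas phase lies 2.4 kcal/mol over the calculated value.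

What happens as further terms join the bare electronic energy? The next stop is a 9.4 kcal/mol barrier at ωB97M-V/def2-TZVP//B3LYP-D3(BJ)/def2-SVP in the gas phase, in electronic energy with zero-point energy, above the separated molecules. The stop beyond it is a 9.0 kcal/mol barrier at ωB97M-V/def2-TZVP//B3LYP-D3(BJ)/def2-SVP in the gas phase, in enthalpy, above the separated molecules.

What of the free energy? The free energy of activation is the difference in free energy between the transition state and the starting point, the quantity that enters the rate constant. The saddle point then stands at a 22.0 kcal/mol barrier at ωB97M-V/def2-TZVP//B3LYP-D3(BJ)/def2-SVP in the gas phase, in free energy (harmonic, 1 atm), above the separated molecules. A second treatment of the vibrations yields a 22.6 kcal/mol barrier at ωB97M-V/def2-TZVP//B3LYP-D3(BJ)/def2-SVP in the gas phase, in free energy (low modes after Grimme, 1 atm), above the separated molecules. With the other standard state comes a 20.1 kcal/mol barrier at ωB97M-V/def2-TZVP//B3LYP-D3(BJ)/def2-SVP in the gas phase, in free energy (harmonic, 1 M), above the separated molecules. Its counterpart is a 20.7 kcal/mol barrier at ωB97M-V/def2-TZVP//B3LYP-D3(BJ)/def2-SVP in the gas phase, in free energy (low modes after Grimme, 1 M), above the separated molecules.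

From where is the climb counted? A second count places the saddle point at a 12.6 kcal/mol barrier at ωB97M-V/def2-TZVP//B3LYP-D3(BJ)/def2-SVP in the gas phase, in electronic energy, above the complex of the two partners. Counted from the complex of the two partners the barrier in electronic energy at B3LYP-D3(BJ)/def2-SVP in the gas phase is 5.5 kcal/mol higher than counted from the separated molecules. One caution: in a basis of this size each partner borrows the other's basis functions once the two are close, which lowers the complex and the transition state by a few kcal/mol against the separated molecules (basis-set superposition). The free-energy count from that complex comes to a 15.1 kcal/mol barrier at ωB97M-V/def2-TZVP//B3LYP-D3(BJ)/def2-SVP in the gas phase, in free energy (harmonic, 1 M), above the complex of the two partners.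

Where does the step lead? The path ends with a reaction energy of -72.7 kcal/mol at ωB97M-V/def2-TZVP//B3LYP-D3(BJ)/def2-SVP in the gas phase, in electronic energy, between the minima at the two ends of the path. The calculation also has a reaction energy of -76.8 kcal/mol at ωB97M-V/def2-TZVP//B3LYP-D3(BJ)/def2-SVP in the gas phase, in electronic energy, between the separate, relaxed molecules of the two sides. The step further shows a reaction energy of -64.2 kcal/mol at B3LYP-D3(BJ)/def2-SVP in the gas phase, in electronic energy, between the minima at the two ends of the path. The blind forecast of -58.0 kcal/mol for the reaction energy in electronic energy between the separate, relaxed molecules of the two sides at ωB97M-V/def2-TZVP//B3LYP-D3(BJ)/def2-SVP in the gas phase lies 18.8 kcal/mol over the calculated value.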